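`COC(=O)O[C:10]1=[CH:7][CH:5]=[CH:1][CH2:2][S:4](=O)(=O)[CH2:8]1`

The bonds to be broken are C2-S4 and C8-S4, and no bond has to be made between atoms that are not already joined: `COC(=O)O[C:10]1=[CH:7][CH:5]=[CH:1][CH2:2][S:4](=O)(=O)[CH2:8]1>>COC(=O)O[C:10](/[CH:7]=[CH:5]\[CH:1]=[CH2:2])=[CH2:8].O=[S:4]=O`. As drawn, from left to right, this step is a cheletropic loss of sulfur dioxide from a 2,7-dihydrothiepine 1,1-dioxide to a hexa-1,3,5-triene whose middle double bond is cis along the chain. The reactant `COC(=O)O[C:10]1=[CH:7][CH:5]=[CH:1][CH2:2][S:4](=O)(=O)[CH2:8]1` is a seven-membered ring of six carbons and one sulfur. S4 carries two oxygens and stands between the methylene carbons C2 and C8. From C2 the ring runs through C1, C5, C7 and C10 to C8, with double bonds drawn at C1-C5 and C7-C10. C1, C5 and C7 each bear one hydrogen, and C10 bears the oxygen of a methyl carbonate group, the one substituent on the ring. S4 leaves with its two oxygens as `O=S=O`, and the six ring carbons open to the chain of `[CH2:2]=[CH:1]/[CH:5]=[CH:7]\[C:10](=[CH2:8])OC(=O)OC`. C1-C5 and C7-C10 each drop to a single bond. C2-C1, C5-C7 and C10-C8 each rise to a double bond. C2 and C8 have lost their bonds to sulfur and now stand as the two methylene ends of the chain. Barriers from the reactant at its lowest located minimum, in electronic energy, in the gas phase, on geometries optimised at B3LYP-D3(BJ)/def2-SVP. At B3LYP/def2-SVP this step's barrier is 17.1 kcal/mol, at B3LYP-D3(BJ)/def2-SVP 18.6 kcal/mol: a move by +1.5 kcal/mol. In its class the 137 steps computed alike have a median move of +1.6 kcal/mol; eight of ten moves range from +0.9 kcal/mol to +1.8 kcal/mol: this step lies inside that span. For a next step of this class computed alike, add the class's median to its barrier at B3LYP/def2-SVP and allow 0.7 kcal/mol either way for the barrier at B3LYP-D3(BJ)/def2-SVP: no fewer than eight of ten counted steps lay within the allowance. Left as they are, this step's two barriers are 1.5 kcal/mol apart; the median puts the sum at 18.7 kcal/mol, a distance of 0.1 kcal/mol: within the allowance. This step belongs to the 137 steps counted. On the same geometries the more reliable ωB97M-V/def2-TZVP gives this step a barrier of 34.8 kcal/mol.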